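The bonds to be made and broken are those among the labelled atoms of `C[c:8]1[n:5][n:3](C2OCCO2)[c:7](=O)[o:4]1>>C[C:8]#[N+:5][N-:3]C1OCCO1.O=[C:7]=[O:4]`. As drawn, from left to right, this step is a loss of carbon dioxide from a 1,3,4-oxadiazol-2(3H)-one to a nitrile imine.

The reactant is a five-membered ring whose members all carry labels: C8, N5, N3, C7 and O4, in that sequence around the ring. C8 bears a methyl group and is joined to N5 and to O4. The two ring nitrogens, N5 and N3, are neighbours. N3 bears the substituent, a dioxolane ring attached through the carbon that stands between its two oxygen atoms; that carbon is no reacting atom, and the dioxolane ring is drawn unchanged on the product side. C7 bears an exocyclic carbonyl oxygen and is joined to N3 and to O4. O4 is the one oxygen in the five-membered ring, and it links C7 to C8.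

Two ring bonds break in this step: C8-O4 and N3-C7. They lie on either side of the C7-O4 unit, and their loss opens the ring into two fragments. No new bond joins atoms that were apart as drawn. The N5-N3 link is drawn as a single bond on both sides. The drawn structures say nothing on the sequence of the two breaks.

C7-O4 rises to a double bond, and C7, with O4 and its exocyclic oxygen, becomes carbon dioxide, `O=C=O`. The other fragment, `C[C:8]#[N+:5][N-:3]C1OCCO1`, is an open chain with a triple bond drawn between C8 and N5: C8 keeps its methyl group, N5 bears a formal positive charge, and N3 bears a formal negative charge along with the dioxolane ring.

Both barriers count from the reactant at its lowest located minimum, at B3LYP-D3(BJ)/def2-SVP, with geometries and harmonic frequencies of that level, as an ideal gas at 298.15 K and 1 atm; in this class one molecule passes through the saddle point. Added here are the changes in zero-point energy and thermal enthalpy and the entropy term, which is minus the temperature times the change in entropy. 53.9 kcal/mol in electronic energy, 49.0 kcal/mol in free energy: a correction of -4.9 kcal/mol. The entropy term alone comes to -2.3 kcal/mol: a single molecule keeps its translation and nearly all its rotation on the way to the saddle point. 83 reactions of the class are counted: their median correction is -5.0 kcal/mol, and four of five run from -5.7 kcal/mol to -4.2 kcal/mol; here it lies inside that range. Taking 5.0 kcal/mol off the electronic barrier of each of these reactions gave the one in free energy to within 0.8 kcal/mol in at least four cases in five: the margin to keep. 53.9 kcal/mol less 5.0 kcal/mol leaves 48.9 kcal/mol; computed: 49.0 kcal/mol; the gap, 0.1 kcal/mol, lies inside the margin.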